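`C[S@:3](=O)[O:4][CH2:1][C:2](c1ccc(Br)cc1)=[CH2:5]`

C5-S3 must form and C1-O4 must break, and both stand in this drawing: `C[S@:3](=O)[O:4][CH2:1][C:2](c1ccc(Br)cc1)=[CH2:5]>>C[S@@:3](=O)([CH2:5][C:2](c1ccc(Br)cc1)=[CH2:1])=[O:4]`. As drawn, from left to right, this step is a [2,3] rearrangement of an allyl sulfinate to an allyl sulfone. In the starting material, S3 carries a methyl group, one doubly bonded oxygen and O4, and O4 ties the sulfur to the chain through C1. That chain is short: C1 is a methylene carbon joined to C2, and C2 bears a para-bromophenyl group and a double bond to the terminal methylene C5. In the product, S3 has four partners: the methyl group, two doubly bonded oxygens, one of them O4, and C5. C5-S3 forms at the end of the chain that starts out as the alkene terminus, and C1-O4 breaks at the other end. O4-S3 rises to a double bond. C2-C1 rises to a double bond and C5-C2 drops to a single bond, and C1 is now the terminal methylene. At the saddle point the reacting atoms C1, C2, C5, S3 and O4 form a ring of five atoms. All barriers rest on electronic energies from B3LYP-D3(BJ)/def2-SVP; the zero of every barrier is the reactant at its lowest located minimum; every structure stays as optimised in the gas phase; a solvent model changes the energy alone. This step's barrier is 36.4 kcal/mol in the gas phase and 31.6 kcal/mol in a conductor-like polarizable continuum model of acetonitrile, and the shift is -4.8 kcal/mol. Taking the 96 counted steps of the class together, the median of the shifts is -3.2 kcal/mol, and -4.4 kcal/mol to -2.5 kcal/mol is the span of eight in ten; this step belongs to those counted and lies below that span. Should a further step of the class come up, its barrier in the gas phase less 3.2 kcal/mol stands for the one in the conductor-like model of acetonitrile; the margin on that is 1.2 kcal/mol, the farthest that the span runs from its median; the margin is on the shift alone, not on how true the continuum model is. With this step's own numbers the rule reads 36.4 kcal/mol less 3.2 kcal/mol, or 33.2 kcal/mol, beside 31.6 kcal/mol computed in the conductor-like model of acetonitrile; the gap, 1.6 kcal/mol, lies outside the margin; the barrier in the gas phase, left as it is, lies 4.8 kcal/mol from the value computed in the conductor-like model of acetonitrile.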